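`[H]/N=[C:4](\[CH:6]=O)[C:5](C)=[CH2:2]`

I start with the ring. At the saddle point the reacting atoms C2, C5, C4 and C6 form a ring of four atoms. Let me see how that comes about from the structures.

The reactant is `[H]/N=[C:4](\[CH:6]=O)[C:5](C)=[CH2:2]`. C4 is the imine carbon. It carries the formyl carbon C6 on one side and C5 on the other. C5 bears a methyl group and a double bond to the methylene carbon C2. The product is `C[C:5]([CH2:2][CH:6]=O)=[C:4]=N`. There the formyl group hangs on C2. So the formyl group has moved along the carbon chain, from C4 to C2.

I go through the bonds. C6-C2 forms. C4-C6 breaks. C4-C5 rises to a double bond. C5-C2 drops to a single bond. That leaves C4 with double bonds on both sides, one to nitrogen and one to C5. Four changes, all inside the same small ring. I commit to that reading of the step.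

Now the energies. The saddle point and the minima on both sides were optimised at B3LYP-D3(BJ)/def2-SVP; the other levels are single points on those geometries. One convention before any number: what follows is electronic energy at B3LYP-D3(BJ)/def2-SVP in the gas phase wherever nothing else is named, with each barrier counted from the minimum at the reactant end of the path.

What is open? How high is the barrier for moving a formyl group through this ring? How does the number differ when the dispersion term is taken away? How does it differ at the other level?

Shifts come before barriers. I take the dispersion term to begin with: at B3LYP-D3(BJ)/def2-SVP, in electronic energy, the D3(BJ) dispersion term moves the barrier, counted from the minimum at the reactant end of the path, by 0.3 kcal/mol, which counts as about the same. Then the change of level: going from B3LYP-D3(BJ)/def2-SVP to ωB97M-V/def2-TZVP//B3LYP-D3(BJ)/def2-SVP, in electronic energy in the gas phase, moves the barrier, counted from the minimum at the reactant end of the path, by 0.2 kcal/mol, which counts as about the same.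

Now the barriers themselves, in the order of the levels: on the geometries optimised at B3LYP-D3(BJ)/def2-SVP, the saddle point's and those of the minima on both sides, the barrier in electronic energy above the minimum at the reactant end of the path in the gas phase comes to 62.5 kcal/mol at B3LYP-D3(BJ)/def2-SVP, 62.3 kcal/mol at B3LYP/def2-SVP and 62.7 kcal/mol at ωB97M-V/def2-TZVP.

The reaction energies get their own place. For the geometry's own level the calculation finds a 5.2 kcal/mol reaction energy in electronic energy between the minima at the two ends of the path at B3LYP-D3(BJ)/def2-SVP in the gas phase. With the dispersion term left out I read a 4.5 kcal/mol reaction energy in electronic energy between the minima at the two ends of the path at B3LYP/def2-SVP//B3LYP-D3(BJ)/def2-SVP in the gas phase. The remaining single points yield a 4.3 kcal/mol reaction energy in electronic energy between the minima at the two ends of the path at ωB97M-V/def2-TZVP//B3LYP-D3(BJ)/def2-SVP in the gas phase.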